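On seeing `N#C[C@@H]1C[C@@H]1C=O` next to `N=C=CCC=C=O`, the forecaster thought of a hydrogen shift joined to the opening of a ring. The labelled reaction is `O=[CH:1][C@H:7]1C[C@H:5]1[C:2]#[N:3]>>O=[C:1]=[CH:7]C[CH:5]=[C:2]=[NH:3]`. The drawn structures say what has to happen. H1 sits on the formyl carbon C1 in the reactant and on the nitrogen N3 in the product. The bond C1-H1 breaks and the bond N3-H1 forms. C7 and C5 are neighbours in a three-membered ring, and the ring bond C7-C5 breaks. What is left is an open chain that carries a cumulated unit at each end.

How would the atoms be arranged while this happens? The forecaster pictured H1, C1, C7, C5, C2 and N3 closing a cyclic arrangement. It reasoned that the formyl and cyano groups on the same side of the ring would let the hydrogen reach the nitrogen.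

How high would the climb be? The forecaster argued that several things should push it up. The bond from the formyl carbon to its hydrogen was thought to be strong. The nitrogen of the cyano group was thought to be a reluctant acceptor, since its lone pair would lie along the axis of the triple bond. The forecaster expected that the cyano group would have to bend a good deal on the way to the product. On the other side, the forecaster reasoned that opening the small ring would help, and that the cyclic route would avoid any charged or radical intermediate. It concluded that the barrier should lie above that of open-chain relatives and below a homolytic opening of the ring.

What would the saddle point look like? The forecaster expected the hydrogen to be about midway between its two partners, since the old and the new bond to hydrogen should have like lengths. The ring bond was expected to be stretched a good deal but still partly there, since the forecaster thought that the new pi systems would need much of that bond gone. With both coordinates about midway, the forecaster judged that the transition state would be central.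

Now to the optimised structures, beginning with the hydrogen. The formyl bond starts with a C1-H1 distance of 1.12 Å at the reactant end of the path. At the saddle point the same bond shows a C1-H1 distance of 1.45 Å at the transition state. On this length, the forecast of 1.35 Å for C1-H1 came out 0.10 Å too short, which counts as a hit. The partner on the nitrogen side has an N3-H1 distance of 1.27 Å, and the finished bond has an N3-H1 distance of 1.03 Å at the product end of the path.

Next comes the ring bond. It begins with a C7-C5 distance of 1.53 Å at the reactant end of the path. In the transition state the calculation finds a C7-C5 distance of 2.13 Å at the transition state. The forecast of 2.05 Å for C7-C5 came out 0.08 Å too short, which counts as a hit.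

Which atoms move at the top of the path? The saddle point has a single imaginary frequency of 1302i cm-1. In that motion, of the stretching of the three forming and breaking bonds in the imaginary mode, C1-H1 makes up 58%, and of the stretching of the three forming and breaking bonds in the imaginary mode, N3-H1 makes up 41%. For the ring bond, of the stretching of the three forming and breaking bonds in the imaginary mode, C7-C5 makes up 0%.

How far have the bonds come? A word on terms: by bond order is meant the Wiberg bond order in the IAO basis, by charge the IAO charge, at B3LYP-D3(BJ)/def2-SVP. For the two bonds to hydrogen, N3-H1 has covered 55% of the way to its product bond order at the transition state, and C1-H1 has covered 57% of the way to its product bond order. For the carbon-carbon bond, C7-C5 has covered 61% of the way to its product bond order. Over all of them, the three forming and breaking bonds have made 58% of their change in bond order on average. As to the place of the saddle point on the path, the blind forecast that the transition state would be central holds: the saddle point is central.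

What does the step cost? The convention comes before the energies: unless something else is named, an energy here is an electronic energy at ωB97M-V/def2-TZVP on geometries from B3LYP-D3(BJ)/def2-SVP in the gas phase, and a barrier is counted from the minimum at the reactant end of the path. Between its two ends the step has a 19.2 kcal/mol reaction energy in electronic energy between the minima at the two ends of the path at ωB97M-V/def2-TZVP//B3LYP-D3(BJ)/def2-SVP in the gas phase. Then the climb itself. One calculation yields a barrier of 61.2 kcal/mol in electronic energy above the minimum at the reactant end of the path at B3LYP-D3(BJ)/def2-SVP in the gas phase. Another yields a barrier of 72.4 kcal/mol in electronic energy above the minimum at the reactant end of the path at M06-2X/def2-TZVP//B3LYP-D3(BJ)/def2-SVP in the gas phase. A third arrives at a barrier of 71.1 kcal/mol in electronic energy above the minimum at the reactant end of the path at ωB97M-V/def2-TZVP//B3LYP-D3(BJ)/def2-SVP in the gas phase. For this height, the blind forecast of 45.0 kcal/mol for the barrier in electronic energy above the minimum at the reactant end of the path at ωB97M-V/def2-TZVP//B3LYP-D3(BJ)/def2-SVP in the gas phase came out 26.1 kcal/mol too low.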